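`[H]/N=C/[C:5](C)=[CH:3]/[NH2:2]`

Question: what does exchanging the trans iminomethyl group on C5 for a nitroso group do to the barrier of the shift of H3 from C3 to C5?

Start with the structures as drawn. The iminomethyl (trans) member reacts as `[H]/N=C/[C:5](C)=[CH:3]/[NH2:2]>>[H]/N=C/[CH:5](C)[C-:3]=[NH2+:2]`, the nitroso member as `C/[C:5](N=O)=[CH:3]\[NH2:2]>>C[CH:5](N=O)[C-:3]=[NH2+:2]`. In each reactant C3 bears the amino nitrogen N2 and the hydrogen H3, and it is joined by a double bond to C5. C5 bears a methyl group and the group that varies. In the step C3-H3 breaks and C5-H3 forms. The product is drawn with a negative formal charge on C3 and a positive one on N2, and C5 is saturated. The varied group therefore sits directly on an atom that receives a new bond, and one atom away from the carbon that gives up H3.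

The forecaster reasoned that H3 would travel toward C5 with hydride-like character, so that negative charge should collect on C5 at the transition state. A group on C5 that takes up electron density through its pi system should then stabilise that transition state. The forecaster judged the nitroso group to be the stronger pi acceptor of the two. It reasoned that push-pull conjugation with the amino group would also stabilise the nitroso reactant and should offset part of this advantage. The forecaster expected the effect at the transition state to outweigh that offset, and it expected the nitroso member to have the lower barrier by a moderate margin.

For what follows, energies are given in electronic energy at ωB97M-V/def2-TZVP//B3LYP-D3(BJ)/def2-SVP in the gas phase, unless something else is named, and a barrier is counted from the minimum at the reactant end of the path. The blind forecast that the nitroso member would have the lower barrier does not hold: the barrier in electronic energy above the minimum at the reactant end of the path at ωB97M-V/def2-TZVP//B3LYP-D3(BJ)/def2-SVP in the gas phase for the iminomethyl (trans) member, 62.0 kcal/mol, is lower than that for the nitroso member, 68.8 kcal/mol. As to the size of the gap, the blind forecast of 3.0 kcal/mol for the gap by which the nitroso member would lie below the other, both barriers taken in electronic energy above the minimum at the reactant end of the path at ωB97M-V/def2-TZVP//B3LYP-D3(BJ)/def2-SVP in the gas phase, came out 9.8 kcal/mol too large. Stated from one member to the other, the barrier in electronic energy above the minimum at the reactant end of the path at ωB97M-V/def2-TZVP//B3LYP-D3(BJ)/def2-SVP in the gas phase of the iminomethyl (trans) member lies 6.8 kcal/mol below that of the nitroso member.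

Now the two transition states, bond by bond. The changed group stands on C5, and C5-H3 is the bond to ask about next, with C3-H3 beside it. In the optimised saddle point, C5-H3 at the transition state of the iminomethyl (trans) member, 1.35 Å, is longer than C3-H3, 1.31 Å. In the other saddle point, C5-H3 at the transition state of the nitroso member, 1.33 Å, and C3-H3, 1.33 Å, are about the same. For the progress of the bonds, the bond orders are of Wiberg's kind, in the IAO basis, at B3LYP-D3(BJ)/def2-SVP. On that count, at the transition state of the iminomethyl (trans) member, C3-H3 and C5-H3 are about equally far along, and the transition state is central in both members. Setting both members side by side, the two members are about the same in the C5-H3 distance, the C3-H3 distance, the mean share of their change in bond order that the two forming and breaking bonds have made and the synchronicity, all at the transition state.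

Where does the step end? The reaction energy in electronic energy between the minima at the two ends of the path at ωB97M-V/def2-TZVP//B3LYP-D3(BJ)/def2-SVP in the gas phase for the iminomethyl (trans) member, 38.8 kcal/mol, is lower than that for the nitroso member, 40.1 kcal/mol.

The geometry's own level remains. There the calculation gives a 64.6 kcal/mol barrier in electronic energy above the minimum at the reactant end of the path at B3LYP-D3(BJ)/def2-SVP in the gas phase for the iminomethyl (trans) member. Its counterpart is a 73.5 kcal/mol barrier in electronic energy above the minimum at the reactant end of the path at B3LYP-D3(BJ)/def2-SVP in the gas phase for the nitroso member.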